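Let's start with the bonds, and keep the drawing in front of you: in `C[C:4](=O)[O:9][N-:2][C:6](=[O:3])[C:7](C)(C)CC#N>>C[C:4](=O)[O-:9].C[C:7](C)(CC#N)[N:2]=[C:6]=[O:3]`, C7-N2 forms, C7-C6 breaks and N2-O9 breaks. As drawn, from left to right, this step is a Lossen rearrangement of an O-acyl hydroxamate anion to an isocyanate and a carboxylate ion.

What sits on these atoms? C7 carries two methyl groups and a methylene group that leads on to the cyano group. C6 is the carbonyl carbon, bonded to O3, and it stays bonded to N2, where the drawing puts the formal negative charge. O9 links N2 to C4, the carbonyl carbon of the acetyl group. So C7 has to leave C6 for N2, O9 has to leave N2 with the acetyl group, and C6-N2 gains double-bond character.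

Now you have questions to ask. Does C7 reach N2 while O9 is still attached, or does O9 go off alone and leave an intermediate behind? The path has a single stage, and its saddle point has a single imaginary frequency of 496i cm-1.

What does that saddle point look like? The calculation finds C7-N2 at 2.17 Å and C7-C6 at 1.84 Å and N2-O9 at 2.12 Å at the transition state. For comparison, the reactant has a C7-C6 distance of 1.55 Å at the reactant end of the path and an N2-O9 distance of 1.45 Å, and the path ends with a C7-N2 distance of 1.46 Å at the product end of the path.

Distances are one view; bond orders and charges are the next. For these, the charges are IAO charges and the bond orders are of Wiberg's kind, in the IAO basis. How far has each bond come? C7-N2 stands at 26% of its change in bond order at the transition state, C7-C6 stands at 48% of its change in bond order, and N2-O9 stands at 70% of its change in bond order. And the sequence? Along the path C7-N2 lags behind N2-O9, and along the path C7-C6 changes before C7-N2. Where does this place the saddle point between reactant and product? The transition state is central, and the three forming and breaking bonds have made 48% of their change in bond order on average at the transition state.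

You drew the negative charge on N2, so where has it gone by now? The reactant has a charge of -0.39 e on N2 at the reactant end of the path and a charge of -0.28 e on O9, while the saddle point has a charge of -0.31 e on N2 at the transition state and a charge of -0.57 e on O9.

Now for the energy, and one convention: unless the sentence names something else, read every energy as electronic energy at B3LYP-D3(BJ)/ma-def2-SVP (with p functions on hydrogen) in a conductor-like polarizable continuum model of water and every barrier as measured from the minimum at the reactant end of the path; the geometries were optimised in that medium too. How high is the climb? In the calculation, on the geometries optimised at B3LYP-D3(BJ)/ma-def2-SVP (with p functions on hydrogen), the saddle point's and those of the minima on both sides, the barrier in electronic energy above the minimum at the reactant end of the path in a conductor-like polarizable continuum model of water comes to 27.9 kcal/mol at B3LYP-D3(BJ)/ma-def2-SVP (with p functions on hydrogen), 33.9 kcal/mol at M06-2X/def2-TZVP, 30.5 kcal/mol at PBE0-D3(BJ)/def2-TZVP and 32.8 kcal/mol at ωB97M-V/def2-TZVP. And where does the step end? The calculation closes it with a reaction energy of -36.6 kcal/mol in electronic energy between the minima at the two ends of the path at B3LYP-D3(BJ)/ma-def2-SVP (with p functions on hydrogen) in a conductor-like polarizable continuum model of water.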